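The question: how high is the barrier of the step `CC(=O)[C:1](=[O:7])[CH2:4][SiH:2](C)C>>CC(=O)[C:1]([O:7][SiH:2](C)C)=[CH2:4]`, and what does that height depend on?

C1 carries O7 as a carbonyl oxygen and is bonded to an acetyl group. C4 is a methylene carbon between C1 and Si2. Si2 carries one hydrogen and two methyl groups. Across the arrow, Si2-O7 forms and Si2-C4 breaks. C1-O7 drops to a single bond and C4-C1 rises to a double bond. The step drawn here, read from left to right, is a 1,3-shift of a silyl group from carbon to oxygen.

From these structures one would expect a four-center migration in which silicon bridges C4 and O7. The forecaster reasoned that such a four-membered cyclic arrangement should be costly, and that silicon would have to stretch a strong bond to carbon with its bond to oxygen only partly made. The forecaster argued that polarization by the two adjacent carbonyls should lower that barrier somewhat. A clear release of energy would be expected from trading a silicon-carbon bond for a stronger silicon-oxygen bond. Conjugation of the product with the remaining acetyl carbonyl should add to it. Relief of the repulsion between the adjacent carbonyls should add further.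

To put numbers on this, the level is ωB97M-V/def2-TZVP//B3LYP-D3(BJ)/def2-SVP in the gas phase and the energies are given in electronic energy, unless something else is named; a barrier is counted from the reactant at its lowest located minimum. The calculation gives a barrier of 33.4 kcal/mol in electronic energy above the reactant at its lowest located minimum at ωB97M-V/def2-TZVP//B3LYP-D3(BJ)/def2-SVP in the gas phase. On the height of this saddle point: the blind forecast of 33.0 kcal/mol for the barrier in electronic energy above the reactant at its lowest located minimum at ωB97M-V/def2-TZVP//B3LYP-D3(BJ)/def2-SVP in the gas phase lies 0.4 kcal/mol under the calculated value and counts as a hit.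

The next question is the kind of energy. With zero-point energy the step has a barrier of 32.4 kcal/mol in electronic energy with zero-point energy above the reactant at its lowest located minimum at ωB97M-V/def2-TZVP//B3LYP-D3(BJ)/def2-SVP in the gas phase. Enthalpy comes to a barrier of 32.0 kcal/mol in enthalpy above the reactant at its lowest located minimum at ωB97M-V/def2-TZVP//B3LYP-D3(BJ)/def2-SVP in the gas phase. Going from electronic energy to enthalpy at B3LYP-D3(BJ)/def2-SVP in the gas phase lowers the barrier, counted from the reactant at its lowest located minimum, by 1.4 kcal/mol. Free energy stands at a barrier of 33.5 kcal/mol in free energy (harmonic, 1 atm) above the reactant at its lowest located minimum at ωB97M-V/def2-TZVP//B3LYP-D3(BJ)/def2-SVP in the gas phase.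

The treatment of low modes after Grimme gives each vibration an entropy between that of a harmonic oscillator and that of a free rotor, the closer to the rotor the softer the vibration, while zero-point energy and enthalpy stay harmonic. This treatment yields a barrier of 33.1 kcal/mol in free energy (low modes after Grimme, 1 atm) above the reactant at its lowest located minimum at ωB97M-V/def2-TZVP//B3LYP-D3(BJ)/def2-SVP in the gas phase. For the other standard state, the two treatments give a barrier of 33.5 kcal/mol in free energy (harmonic, 1 M) above the reactant at its lowest located minimum at ωB97M-V/def2-TZVP//B3LYP-D3(BJ)/def2-SVP in the gas phase and a barrier of 33.1 kcal/mol in free energy (low modes after Grimme, 1 M) above the reactant at its lowest located minimum at ωB97M-V/def2-TZVP//B3LYP-D3(BJ)/def2-SVP in the gas phase.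

The count also has a second possible start, the minimum at the reactant end of the path. From that minimum the step has a barrier of 33.4 kcal/mol in electronic energy above the minimum at the reactant end of the path at ωB97M-V/def2-TZVP//B3LYP-D3(BJ)/def2-SVP in the gas phase.

Now to where the step leads. The path ends with a reaction energy of -11.4 kcal/mol in electronic energy between the minima at the two ends of the path at ωB97M-V/def2-TZVP//B3LYP-D3(BJ)/def2-SVP in the gas phase. The geometry method yields a reaction energy of -10.0 kcal/mol in electronic energy between the minima at the two ends of the path at B3LYP-D3(BJ)/def2-SVP in the gas phase. The relaxed molecules show a reaction energy of -12.7 kcal/mol in electronic energy between the separate, relaxed molecules of the two sides at ωB97M-V/def2-TZVP//B3LYP-D3(BJ)/def2-SVP in the gas phase. The blind forecast of -22.0 kcal/mol for the reaction energy in electronic energy between the separate, relaxed molecules of the two sides at ωB97M-V/def2-TZVP//B3LYP-D3(BJ)/def2-SVP in the gas phase lies 9.3 kcal/mol under the calculated value.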